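What can be read off the drawings before any energy is asked for? The diene `Cl[C:3]1=[CH:4]C[CH:9]=[CH:5]1` is a five-membered carbon ring with a chlorine on C3, next to the reacting end C4; the other reacting end, C9, bears only hydrogen. The aldehyde `[O:8]=[CH:1]C(F)(F)F` carries a trifluoromethyl group on the carbonyl carbon C1. C9-C1 forms and C4-O8 forms, two new bonds in the same step. The reacting atoms make a ring of six at the transition state, which is endo, and the result is the bicyclic ether `FC(F)(F)[C@@H]1O[C@H]2C[C@@H]1C=C2Cl`.

How high should the climb be? The forecaster reasoned that the trifluoromethyl group makes C1 strongly electrophilic and should ease the approach to the diene. It thought the chlorine would pull some density out of the diene and work against that. For the reaction energy, the forecaster argued that two pi bonds are traded for two sigma bonds, but that the strength of the carbonyl pi bond should limit the release.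

A number needs its convention: what follows is electronic energy at ωB97M-V/def2-TZVP on geometries from B3LYP-D3(BJ)/def2-SVP in the gas phase wherever nothing else is named, with each barrier counted from the separated molecules. For this saddle point the calculation finds a 12.4 kcal/mol barrier in electronic energy above the separated molecules at ωB97M-V/def2-TZVP//B3LYP-D3(BJ)/def2-SVP in the gas phase. On the height of the climb: the blind forecast of 17.0 kcal/mol for the barrier in electronic energy above the separated molecules at ωB97M-V/def2-TZVP//B3LYP-D3(BJ)/def2-SVP in the gas phase lies 4.6 kcal/mol over the calculated value. Across the whole step there is a reaction energy of -19.7 kcal/mol in electronic energy between the separate, relaxed molecules of the two sides at ωB97M-V/def2-TZVP//B3LYP-D3(BJ)/def2-SVP in the gas phase. The blind forecast of -14.0 kcal/mol for the reaction energy in electronic energy between the separate, relaxed molecules of the two sides at ωB97M-V/def2-TZVP//B3LYP-D3(BJ)/def2-SVP in the gas phase lies 5.7 kcal/mol over the calculated value.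

Which kind of energy is meant by the barrier? With the vibrational ground level included, going from electronic energy to electronic energy with zero-point energy at B3LYP-D3(BJ)/def2-SVP in the gas phase raises the barrier, counted from the separated molecules, by 2.2 kcal/mol. The enthalpy of activation is the difference in heat content between the saddle point and the starting point, thermal terms included. In that kind the same saddle point has a 13.6 kcal/mol barrier in enthalpy above the separated molecules at ωB97M-V/def2-TZVP//B3LYP-D3(BJ)/def2-SVP in the gas phase. The next kind in line yields a 28.3 kcal/mol barrier in free energy (harmonic, 1 atm) above the separated molecules at ωB97M-V/def2-TZVP//B3LYP-D3(BJ)/def2-SVP in the gas phase. What does the handling of the low modes do to it? The answer is a 28.7 kcal/mol barrier in free energy (low modes after Grimme, 1 atm) above the separated molecules at ωB97M-V/def2-TZVP//B3LYP-D3(BJ)/def2-SVP in the gas phase. And the standard state? Changing it leaves a 26.8 kcal/mol barrier in free energy (low modes after Grimme, 1 M) above the separated molecules at ωB97M-V/def2-TZVP//B3LYP-D3(BJ)/def2-SVP in the gas phase.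

From where is the count taken? The two partners form a complex on the way, and from there the calculation has a 16.8 kcal/mol barrier in electronic energy above the complex of the two partners at ωB97M-V/def2-TZVP//B3LYP-D3(BJ)/def2-SVP in the gas phase. At the level of the geometries, counted from the complex of the two partners the barrier in electronic energy at B3LYP-D3(BJ)/def2-SVP in the gas phase is 7.1 kcal/mol higher than counted from the separated molecules. The depth of the complex is no sharp number here: in a double-zeta basis close partners borrow each other's basis functions, and that lowers both the complex and the transition state by a few kcal/mol against the separated molecules.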